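Look at the two molecules as drawn before you think of any energy. The first is `COC(=O)[c:4]1[cH:3][cH:9]o[cH:2]1`, a five-membered ring with one oxygen, and the second is `C[N:8]=[O:5]`. Which groups sit on the reacting atoms? C4 carries the methyl ester group, C2 and C9 are each joined to the ring oxygen, and N8 carries a methyl group. In the product `COC(=O)[C:4]1=[CH:3][C@@H:9]2O[C@H:2]1[O:5][N:8]2C` you can see what has to happen. C9-N8 forms and C2-O5 forms. C3-C4 rises to a double bond, and N8-O5 drops to a single bond. At the saddle point the reacting atoms make a ring of six atoms, and the path treated here is the exo one.

What would you say about the energies from the structures alone? The forecaster reasoned that the nitrogen-oxygen partner is a strong electrophile, which should keep the climb down. It reasoned that the ester group draws electron density out of the ring, so that the addition should be slowed. It expected a further cost from the ring stabilisation that is given up. For the reaction energy, the forecaster argued that two new single bonds in place of two pi bonds should pay. Against that it thought the lost ring stabilisation and a weak nitrogen-oxygen single bond in the product would count.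

Now you need a convention: unless something else is named, an energy here is an electronic energy at ωB97M-V/def2-TZVP on geometries from B3LYP-D3(BJ)/def2-SVP in the gas phase, and a barrier is counted from the separated molecules. For this saddle point the calculation finds a barrier in electronic energy above the separated molecules at ωB97M-V/def2-TZVP//B3LYP-D3(BJ)/def2-SVP in the gas phase that comes to 23.7 kcal/mol. On the height of the climb, the blind forecast of 17.0 kcal/mol for the barrier in electronic energy above the separated molecules at ωB97M-V/def2-TZVP//B3LYP-D3(BJ)/def2-SVP in the gas phase came out 6.7 kcal/mol too low. The blind forecast of -9.0 kcal/mol for the reaction energy in electronic energy between the separate, relaxed molecules of the two sides at ωB97M-V/def2-TZVP//B3LYP-D3(BJ)/def2-SVP in the gas phase came out 3.1 kcal/mol too low.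

Is that one number the barrier? It is one of several, so walk through the kinds of energy with me. To begin, going from electronic energy to electronic energy with zero-point energy at B3LYP-D3(BJ)/def2-SVP in the gas phase raises the barrier, counted from the separated molecules, by 1.8 kcal/mol. One rung on, going from electronic energy to enthalpy at B3LYP-D3(BJ)/def2-SVP in the gas phase moves the barrier, counted from the separated molecules, by 0.9 kcal/mol, which counts as about the same. The free energy of activation is the difference in free energy between the saddle point and the starting molecules, with the thermal and entropic terms of both counted in. Here going from electronic energy to free energy (harmonic, 1 atm) at B3LYP-D3(BJ)/def2-SVP in the gas phase raises the barrier, counted from the separated molecules, by 14.7 kcal/mol. With the other treatment of the low modes, going from electronic energy to free energy (low modes after Grimme, 1 atm) at B3LYP-D3(BJ)/def2-SVP in the gas phase raises the barrier, counted from the separated molecules, by 15.1 kcal/mol. Changing the standard state leaves you with a barrier in free energy (harmonic, 1 M) above the separated molecules at ωB97M-V/def2-TZVP//B3LYP-D3(BJ)/def2-SVP in the gas phase that comes to 36.5 kcal/mol.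

What do other levels give on the same geometries? Side by side, keeping the structures of the saddle point and of the minima on both sides as B3LYP-D3(BJ)/def2-SVP gave them, the barrier in electronic energy above the separated molecules in the gas phase is 18.0 kcal/mol at B3LYP-D3(BJ)/def2-SVP, 24.6 kcal/mol at M06-2X/def2-TZVP, 23.5 kcal/mol at ωB97X-D/6-311+G(d,p), 25.5 kcal/mol at ωB97X-D/def2-TZVP and 23.7 kcal/mol at ωB97M-V/def2-TZVP.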